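Two bonds have to be made and one broken in `c1coc([C:2]#[CH:9])n1.C[S:3][OH:4]>>C[S@:3](/[CH:9]=[CH:2]/c1ncco1)=[O:4]`: C2-H4 forms, C9-S3 forms, O4-H4 breaks. I read the atoms off the drawing. H4 sits on O4 on the left and on C2 on the right. C2 is the alkyne carbon that carries the ring, and C9 is the terminal alkyne carbon. S3 keeps its methyl group and gains C9. C2-C9 is drawn triple on the left and double on the right. The sulfur-oxygen bond is drawn single on the left and double on the right. The ring on C2 is the same on both sides. The step drawn here, read from left to right, is a syn addition of a sulfenic acid to an alkyne over five centres, giving the vinyl sulfoxide.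

The saddle point and the minima on both sides were optimised at B3LYP-D3(BJ)/def2-SVP. Every other level is a single point on those structures. So I have three questions. How high is the barrier at the geometry's own level? What does each other level give? How far does each stand from the geometry's own level?

Energies are given in electronic energy at B3LYP-D3(BJ)/def2-SVP in the gas phase and a barrier is counted from the separated molecules, unless something else is named. The calculation starts me off with a barrier of 5.2 kcal/mol above the separated molecules, in electronic energy at B3LYP-D3(BJ)/def2-SVP in the gas phase.

I switch the dispersion term off and keep the basis set, which leaves a barrier of 10.3 kcal/mol above the separated molecules, in electronic energy at B3LYP/def2-SVP//B3LYP-D3(BJ)/def2-SVP in the gas phase. I put the dispersion term back and change the basis set, and that single point comes to a barrier of 6.8 kcal/mol above the separated molecules, in electronic energy at B3LYP-D3(BJ)/def2-TZVP//B3LYP-D3(BJ)/def2-SVP in the gas phase. Now I change the functional on that basis set and arrive at a barrier of 10.8 kcal/mol above the separated molecules, in electronic energy at M06-2X/def2-TZVP//B3LYP-D3(BJ)/def2-SVP in the gas phase. One more functional on the same basis set brings a barrier of 10.5 kcal/mol above the separated molecules, in electronic energy at ωB97M-V/def2-TZVP//B3LYP-D3(BJ)/def2-SVP in the gas phase.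

Now the two ends of the step, in the same order. The geometry's own level has a reaction energy of -31.1 kcal/mol between the separate, relaxed molecules of the two sides, in electronic energy at B3LYP-D3(BJ)/def2-SVP in the gas phase. With the dispersion term off, I read a reaction energy of -25.8 kcal/mol between the separate, relaxed molecules of the two sides, in electronic energy at B3LYP/def2-SVP//B3LYP-D3(BJ)/def2-SVP in the gas phase. The next single point has a reaction energy of -37.9 kcal/mol between the separate, relaxed molecules of the two sides, in electronic energy at B3LYP-D3(BJ)/def2-TZVP//B3LYP-D3(BJ)/def2-SVP in the gas phase. Then comes a reaction energy of -34.0 kcal/mol between the separate, relaxed molecules of the two sides, in electronic energy at M06-2X/def2-TZVP//B3LYP-D3(BJ)/def2-SVP in the gas phase. The final single point has a reaction energy of -36.4 kcal/mol between the separate, relaxed molecules of the two sides, in electronic energy at ωB97M-V/def2-TZVP//B3LYP-D3(BJ)/def2-SVP in the gas phase.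

Back to the saddle point, and to the shifts. I take the dispersion term on its own: at B3LYP-D3(BJ)/def2-SVP, in electronic energy, the D3(BJ) dispersion term lowers the barrier, counted from the separated molecules, by 5.1 kcal/mol. Now the basis set: going from B3LYP-D3(BJ)/def2-SVP to B3LYP-D3(BJ)/def2-TZVP//B3LYP-D3(BJ)/def2-SVP, in electronic energy in the gas phase, raises the barrier, counted from the separated molecules, by 1.6 kcal/mol. I move on to the next functional: going from B3LYP-D3(BJ)/def2-SVP to M06-2X/def2-TZVP//B3LYP-D3(BJ)/def2-SVP, in electronic energy in the gas phase, raises the barrier, counted from the separated molecules, by 5.6 kcal/mol. I finish with the remaining one: going from B3LYP-D3(BJ)/def2-SVP to ωB97M-V/def2-TZVP//B3LYP-D3(BJ)/def2-SVP, in electronic energy in the gas phase, raises the barrier, counted from the separated molecules, by 5.3 kcal/mol.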